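`Fc1cc2[c:3]([C:2](=[O:6])[O-:9])[n:5][o:8][c:7]2cc1C1CC1`

The two bonds that have to break are C2-C3 and N5-O8, and we put them on the board in the step as drawn: `Fc1cc2[c:3]([C:2](=[O:6])[O-:9])[n:5][o:8][c:7]2cc1C1CC1>>[O:6]=[C:2]=[O:9].Fc1cc([C:3]#[N:5])[c:7]([O-:8])cc1C1CC1`. As drawn, from left to right, this step is a Kemp decarboxylation, in which a 1,2-benzisoxazole-3-carboxylate loses carbon dioxide as the N-O bond breaks, drawn as one step. Let us read the drawing atom by atom. The carboxylate carbon C2 hangs on C3 of a five-membered ring made of C3, N5, O8, C7 and a ring-fusion carbon. The fused benzene ring carries a fluorine and a cyclopropyl group on neighbouring carbons. On the product side, C2 stands with double bonds to O6 and O9 in carbon dioxide, C3 and N5 share the triple bond of the cyano group, and O8 stands on C7 with the negative charge that O9 carried in the reactant.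

We need one convention on the board: the charges are IAO charges and the bond orders are of Wiberg's kind, in the IAO basis, at B3LYP-D3(BJ)/ma-def2-SVP (with p functions on hydrogen). Now our questions. Do the two bonds go in one event, or is there a stop between them? Which of them gives way sooner? How much negative charge has reached O8 at the saddle point?

We begin from the reactant, with C2-C3 measuring 1.53 Å at the reactant end of the path and N5-O8 measuring 1.40 Å. The saddle point, with a single imaginary frequency of 410i cm-1, then shows lengths of 1.81 Å for C2-C3 and 2.12 Å for N5-O8 at the transition state. Along the path the bonds change in one stage, and along the path N5-O8 changes before C2-C3. Let us put numbers on that saddle point. The bond order of C2-C3 at the transition state, 0.49, is larger than that of N5-O8, 0.36. C2-C3 has covered 46% of the way to its product bond order at the transition state, and N5-O8 has covered 67% of the way to its product bond order. The cyano group is taking shape there, with a bond order of 2.14 for C3-N5. The carbon dioxide end shows a bond order of 1.67 for O9-C2 and a bond order of 1.67 for O6-C2. This is a central transition state, and on average the two breaking bonds stand at 57% of their change in bond order at the transition state.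

What of the charge? The calculation has O8 with a charge of -0.21 e at the reactant end of the path, and then O8 with a charge of -0.53 e at the transition state.

How high is this saddle point? The setting, unless another is named: free energy (harmonic, 1 atm), ωB97M-V/def2-TZVP//B3LYP-D3(BJ)/ma-def2-SVP (with p functions on hydrogen), a conductor-like polarizable continuum model of acetonitrile, with a barrier measured from the reactant at its lowest located minimum; the geometries were optimised in that medium too. The climb comes out as a barrier of 26.0 kcal/mol in free energy (harmonic, 1 atm) above the reactant at its lowest located minimum at ωB97M-V/def2-TZVP//B3LYP-D3(BJ)/ma-def2-SVP (with p functions on hydrogen) in a conductor-like polarizable continuum model of acetonitrile. And where does the step end? The two products close it with a reaction energy of -35.2 kcal/mol in free energy (harmonic, 1 atm) between the separate, relaxed molecules of the two sides at ωB97M-V/def2-TZVP//B3LYP-D3(BJ)/ma-def2-SVP (with p functions on hydrogen) in a conductor-like polarizable continuum model of acetonitrile.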